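`C[N:9]=[N+:5]=[N-:6].CN(Cc1ccccc1)[C:8]#[N:2]`

Look at the two bonds you have to make, N9-C8 and N6-N2, in this reaction: `C[N:9]=[N+:5]=[N-:6].CN(Cc1ccccc1)[C:8]#[N:2]>>CN(Cc1ccccc1)[c:8]1[n:9](C)[n:5][n:6][n:2]1`. As drawn, you break nothing outright: N9-N5, N5-N6 and C8-N2 stay in place as links of the new ring. Start with the azide, `C[N:9]=[N+:5]=[N-:6]`. Its chain runs from the methyl group through N9 and N5 to N6, with the formal positive charge on N5 and the formal negative charge on N6. Now the other molecule, `CN(Cc1ccccc1)[C:8]#[N:2]`. There C8 is triple-bonded to N2, and C8 also carries an amine nitrogen with a methyl group and a benzyl group on it.

So what do you have to connect? N9 has to end up bonded to C8, and N6 has to end up bonded to N2, so the two molecules become one. Notice that N5 gets no new bond of its own in the drawing; it stays bonded to N9 and to N6. Notice too that N2 ends up with C8 on one side and N6 on the other. The ring of the drawn product, `CN(Cc1ccccc1)[c:8]1[n:2][n:6][n:5][n:9]1C`, has five members, four nitrogens and one carbon. The methyl group stays on N9, and the amine nitrogen stays on C8. As drawn, from left to right, this step is a 1,3-dipolar cycloaddition of an organic azide to a cyano group.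

Keep your eye on N9-C8 and N6-N2 from here on. Now you need the terms for the numbers to come. Energies are given in electronic energy at B3LYP-D3(BJ)/def2-SVP in the gas phase and a barrier is counted from the complex of the two partners, unless something else is named. Also, by bond order is meant the Wiberg bond order in the IAO basis.

With that settled, walk the path from the reactant end. Where does the transition state lie? The transition state is reached at 43% of the stretch of the path in which the bonds change. Look at N9-C8 and N6-N2 there: at 43% of the stretch of the path in which the bonds change, the electronic energy at B3LYP-D3(BJ)/def2-SVP in the gas phase is 28.5 kcal/mol above the complex of the two partners, with N9-C8 at 2.02 Å (bond order 0.35), N6-N2 at 1.96 Å (0.45). How high is that barrier, then? The calculation gives a 28.5 kcal/mol barrier in electronic energy above the complex of the two partners at B3LYP-D3(BJ)/def2-SVP in the gas phase. Next to it stands a 32.2 kcal/mol barrier in electronic energy above the complex of the two partners at ωB97M-V/def2-TZVP//B3LYP-D3(BJ)/def2-SVP in the gas phase. Is this transition state early or late? Early or late is judged here by the bond orders: on average the two forming bonds have come 32% of their way at the transition state (early under 40%, late over 60%), which makes it early; the place on the way, in per cent of the stretch, is a second measure. The path runs in one stage.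

Go on along the path and watch N9-C8 and N6-N2 again: at 98% of the stretch of the path in which the bonds change, the electronic energy at B3LYP-D3(BJ)/def2-SVP in the gas phase is 15.5 kcal/mol below the complex of the two partners, with N9-C8 at 1.46 Å (bond order 1.12), N6-N2 at 1.42 Å (1.21). The path goes on beyond the point at 98% of that stretch: the energy there is still 12.3 kcal/mol above the minimum at the product end of the path. For the step as a whole you get a reaction energy that comes to -27.8 kcal/mol in electronic energy between the minima at the two ends of the path at B3LYP-D3(BJ)/def2-SVP in the gas phase.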